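`O=[C:3](O)[CH:8]1[C:2](=O)[NH:1]1`

Two carbonyl groups flank the reacting centre: a carboxylic acid group sits on C8, and C8 is a ring carbon right next to the lactam carbonyl carbon C2 and the ring nitrogen N1, as drawn in `O=[C:3](O)[CH:8]1[C:2](=O)[NH:1]1>>O=[C:3](O)[NH:1][CH:8]=[C:2]=O`.

This step is classed by the bonds that change in it: a carbon-nitrogen bond forms, a carbon-carbon bond breaks, a carbon-nitrogen bond breaks and a carbon-carbon single bond becomes a double bond; the other members are steps that start from one molecule, taken from two public data sets and computed anew, that share this pattern. Membership goes by the changing bonds and by which of them share an atom, not by what else the molecule bears; the largest member has 10 non-hydrogen atoms.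

The reactant is an aziridinone, a three-membered ring of N1, C2 and C8. N1 is an amide nitrogen: it carries one hydrogen and is bonded to both ring carbons. C2 is the ring carbonyl carbon, with its oxygen as a double bond. C8 carries one hydrogen and the acid group, whose carbon is C3. That group is attached to the ring through C8 alone, and N1 and C3 share no bond in the reactant. Both molecules are neutral, with no formal charges, and they are isomers.

Four bonds change, among four atoms. C8-C3 breaks, and the acid group is lost from C8. N1-C3 forms, and that group now stands on N1. N1-C2 breaks, so the ring opens. C8-C2 rises to a double bond. At the saddle point the reacting atoms form a ring of four atoms. The product is an open chain with two new features: a ketene end, where C2 bears only C8 and its oxygen, and a carbamic acid group on N1.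

Counted from the minimum at the reactant end of the path: electronic energies, gas phase, geometries from B3LYP-D3(BJ)/def2-SVP throughout. The barrier of this step: 60.4 kcal/mol at M06-2X/def2-TZVP; 60.7 kcal/mol at ωB97M-V/def2-TZVP; the move, +0.3 kcal/mol. The class's own record, 419 steps computed alike: a median move of +0.1 kcal/mol, eight of ten from -1.2 kcal/mol to +1.2 kcal/mol: this step lies inside that span. In the median the class hardly moves, by +0.1 kcal/mol: what matters is the allowance; take the barrier at M06-2X/def2-TZVP of a next step computed alike and add the median of its class; the barrier at ωB97M-V/def2-TZVP should lie within 1.3 kcal/mol of that: of the steps counted, eight of ten or more bear that out. Left as it stands, this step's 60.4 kcal/mol at M06-2X/def2-TZVP lies 0.3 kcal/mol from its barrier at ωB97M-V/def2-TZVP; the sum with the median, 60.5 kcal/mol, is 0.2 kcal/mol off, within the allowance. This step is one of the 419 steps counted.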